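`CC(C)O/[CH:9]=[CH:1]\[CH2:2][O:4][C:3]#[N:5]>>CC(C)O[C@@H:9]([CH:1]=[CH2:2])[N:5]=[C:3]=[O:4]`

`c1cc(/[CH:9]=[CH:1]\[CH2:2][O:4][C:3]#[N:5])ccn1>>c1cc([C@@H:9]([N:5]=[C:3]=[O:4])[CH:1]=[CH2:2])ccn1`

One class holds both reactions shown: taken from left to right as drawn, either one is a [3,3]-sigmatropic rearrangement of an allylic cyanate or thiocyanate to an isocyanate or isothiocyanate.

Single change between the two: C9 carries an isopropoxy group in the isopropoxy member and a 4-pyridyl ring in the 4-pyridyl member. The isopropoxy group is bonded to C9 through its oxygen, the 4-pyridyl ring through the ring carbon opposite the ring nitrogen.

Left-hand side of each member: an allylic cyanate. C9 and C1 share a double bond, C1 is bonded to the methylene carbon C2, and C2 holds the cyanate group through O4, with C3 between O4 and N5. Right-hand side of each: an isocyanate, with N5 on C9 and a vinyl group made of C1 and C2.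

Bond changes, the same for both members: N5-C9 forms and O4-C2 breaks. C1-C9 drops to a single bond. C2-C1 rises to a double bond, and so does C3-O4. N5-C3 goes from a triple to a double bond.

Where the changed group sits: directly on an atom whose bonds change, on both sides. On the left-hand side that atom is the alkene carbon C9, two bonds from C2. On the right-hand side the group shares C9 with N5 and the vinyl group.

The same structures, optimised at B3LYP-D3(BJ)/def2-SVP, are used for both kinds of energy, and the harmonic frequencies come from that level; two reaction energies within 1.0 kcal/mol of each other are too close to call; otherwise the more negative one is named as the lower; right-hand side less left-hand side, taken between the reactant and the product, each at its lowest located minimum: that is either member's reaction energy; the reaction energies compared come from the single level B3LYP-D3(BJ)/def2-SVP, for the gas phase; in the zero-point-corrected energy each molecule's electronic energy is raised by the zero-point energy of its harmonic vibrations.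

Taken in electronic energy, the reaction energy is -25.0 kcal/mol in the isopropoxy member's case and -27.9 kcal/mol in the 4-pyridyl member's; the difference comes to 2.9 kcal/mol, and the lower value belongs to the 4-pyridyl member.

For the reaction energy in the zero-point-corrected energy the calculation returns -25.2 kcal/mol for the isopropoxy member and -28.3 kcal/mol for the 4-pyridyl member: a difference of 3.1 kcal/mol, and the 4-pyridyl member lies lower.

On paper, the 4-pyridyl member's reaction forwards and the isopropoxy member's backwards add up to an exchange, whose energy is the 4-pyridyl member's reaction energy less the isopropoxy member's.

The step from electronic energy to the zero-point-corrected energy changes the reaction energy of the isopropoxy member by -0.2 kcal/mol and that of the 4-pyridyl member by -0.4 kcal/mol; the difference reads -2.9 kcal/mol in electronic energy and -3.1 kcal/mol in the zero-point-corrected energy and so changes by 0.2 kcal/mol.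

Within the class (205 counted pairs from 147 reactions), the median sizes are 0.4 kcal/mol for the shift of a reaction energy and 0.2 kcal/mol for the change of a difference; in eight pairs out of ten the change stays at 0.4 kcal/mol or less; ranking is possible in electronic energy for 151 pairs: in the zero-point-corrected energy the ranking comes out the same in 148, opposite in none, too close to call in 3; this pair was itself counted.

In the case of one more pair from this class, carry the difference in electronic energy over unchanged; eight times out of ten the difference in the zero-point-corrected energy lies within 0.4 kcal/mol of that; in 148 of the 151 ranked pairs the lower member stays the same; for a single reaction energy the median shift is 0.4 kcal/mol, two times the difference's 0.2 kcal/mol or more; the accuracy of the harmonic treatment is not what these counts test.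

Carried over unchanged, this pair's difference would be off by 0.2 kcal/mol, within the 0.4 kcal/mol allowed; in electronic energy as in the zero-point-corrected energy, the lower reaction energy belongs to the 4-pyridyl member.

How often such an estimate holds was counted on some computed cases of the class; for further cases it may hold less often.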